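The reactant `C=C([C:5](N)=[O:6])[CH:1](C)[NH2:8]` is built around one alkene carbon that bears a terminal methylene end and two further substituents. One substituent is the primary amide group, whose carbonyl carbon is C5 and whose carbonyl oxygen is O6. The other is the carbon C1, which carries a methyl group, the hydrogen H1 and the amino nitrogen N8; H8 is one of the hydrogens on N8. In the product `[H]/[N:8]=[C:1](\C)C(=C)[CH:5](N)[OH:6]` both hydrogens have changed places. C1-H1 breaks and C5-H1 forms, so that H1 passes from one carbon to the other across the alkene carbon that joins them. N8-H8 breaks and O6-H8 forms. C1-N8 rises to a double bond, and C5-O6 drops to a single bond. What was an amine next to an amide becomes an imine next to a carbon that bears an amino group, a hydroxyl group and a hydrogen. At the transition state the reacting atoms form a ring of six atoms.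

From the structures alone, the forecaster reasoned that H1 would leave C1 like a hydride, pushed out by the lone pair on N8 and drawn to the carbonyl carbon. Positive character should then build on N8 and negative character on O6. The forecaster thought that H8 would have cause to move only once this separation of charge had developed. It therefore expected the carbon-to-carbon transfer to come ahead of the nitrogen-to-oxygen transfer, in a path with a single saddle point that would run in two stages. The forecaster argued that an amide carbonyl should accept a hydride poorly and that the product would give up the stabilisation of the amide. It expected a costly step whose transition state would lie late. The forecaster judged that the tight arrangement needed for the motion of H1 would add to a barrier above those of ordinary rearrangements of this kind.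

For everything that follows, the level is B3LYP-D3(BJ)/def2-SVP in the gas phase and the energies are given in electronic energy, unless something else is named; a barrier is counted from the minimum at the reactant end of the path; in addition, the charges are IAO charges and the bond orders are of Wiberg's kind, in the IAO basis. The place to look at is the top of the path, where the position of H1 between its two carbons can be set beside that of H8 between nitrogen and oxygen: at 52% of the stretch of the path in which the bonds change the electronic energy at B3LYP-D3(BJ)/def2-SVP in the gas phase is 67.5 kcal/mol above the minimum at the reactant end of the path, with C5-H1 at 1.57 Å (bond order 0.41), O6-H8 at 1.54 Å (0.19), C1-H1 at 1.99 Å (0.18), N8-H8 at 1.08 Å (0.70). On the position of the saddle point, the blind forecast that the transition state would be late does not hold: judged by how far the bond changes have come, the transition state is central. The height of the climb comes out as a 67.5 kcal/mol barrier in electronic energy above the minimum at the reactant end of the path at B3LYP-D3(BJ)/def2-SVP in the gas phase. A single-point energy on the same geometry gives a 73.9 kcal/mol barrier in electronic energy above the minimum at the reactant end of the path at ωB97M-V/def2-TZVP//B3LYP-D3(BJ)/def2-SVP in the gas phase. Concerning that height, the blind forecast of 58.0 kcal/mol for the barrier in electronic energy above the minimum at the reactant end of the path at B3LYP-D3(BJ)/def2-SVP in the gas phase lies 9.5 kcal/mol under the calculated value.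

What remains to be asked is where each of the two hydrogens crosses over. For the carbon that gives up H1, C1-H1 is half changed at 33% of the stretch of the path in which the bonds change, and for the carbon that receives it, C5-H1 is half changed at 54% of that stretch. For the other hydrogen, N8-H8 is half changed at 73% of that stretch, and O6-H8 is half changed at 73% of that stretch. The sequence of the two new bonds: the blind forecast that C5-H1 would change before O6-H8 along the path holds: along the path C5-H1 changes before O6-H8. The forecast that the path would run in two stages does not hold: the path runs in one stage. The product end of the stretch shows where H8 stands once the former H1 is bound to C5: at 99% of the stretch of the path in which the bonds change the electronic energy at B3LYP-D3(BJ)/def2-SVP in the gas phase is 32.4 kcal/mol above the minimum at the reactant end of the path, with C5-H1 at 1.13 Å (bond order 0.89), O6-H8 at 0.99 Å (0.70), C1-H1 at 2.37 Å (0.00), N8-H8 at 1.62 Å (0.18).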